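`C[CH:1]=[N+:5]=[N-:3].CC(=O)C1=CC(=O)[CH:2]=[CH:6]C1=O`

The bonds C1-C2 and N3-C6 have to be made in `C[CH:1]=[N+:5]=[N-:3].CC(=O)C1=CC(=O)[CH:2]=[CH:6]C1=O>>CC(=O)C1=CC(=O)[C@H:2]2[C@@H:1](C)[N:5]=[N:3][C@H:6]2C1=O`, and none has to be broken outright. The step drawn here, read from left to right, is a 1,3-dipolar cycloaddition of a diazo compound to an alkene.

What is the diazo compound here? It is `C[CH:1]=[N+:5]=[N-:3]`, with C1, N5 and N3 in a row. C1 carries a methyl group and one hydrogen and is double-bonded to N5. N5 bears the formal positive charge, and N3, at the end of the row, bears the formal negative charge.

And the alkene? It is the double bond between C2 and C6 in `CC(=O)C1=CC(=O)[CH:2]=[CH:6]C1=O`, a six-membered ring with two ring carbonyl groups. C2 and C6 each carry one hydrogen, and each is bonded to one of the two carbonyl carbons. The ring holds a second carbon-carbon double bond. One of its carbons bears an acetyl group and stands next to the carbonyl beside C6; the other bears a hydrogen and stands next to the carbonyl beside C2. This second double bond and all three carbonyl groups are the same on both sides of the arrow.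

Which end of the diazo compound meets which alkene carbon? C1 bonds to C2, and N3 bonds to C6. N3 therefore sits on the carbon whose carbonyl neighbour is joined to the acetyl-bearing carbon.

What is new in the product? C1-N5 drops to a single bond, and C2-C6 drops to a single bond. A new five-membered ring of C1, C2, C6, N3 and N5 shares the bond between C2 and C6 with the six-membered ring and holds a nitrogen-nitrogen double bond. N5 and N3 carry no formal charge. C1, C2 and C6 are stereocentres, each bearing one hydrogen, and C1 still bears its methyl group.

Electronic energies in the gas phase, barriers from the complex of the two partners; both levels on geometries from B3LYP-D3(BJ)/def2-SVP. The two molecules first bind to a complex that lies 12.4 kcal/mol below them at B3LYP-D3(BJ)/def2-SVP; from the separated molecules the saddle point stands at 0.6 kcal/mol: the barriers here count from the complex, where the climb starts. The depth of the complex is no sharp number here: in a double-zeta basis close partners borrow each other's basis functions, and that lowers both the complex and the transition state by a few kcal/mol against the separated molecules. 13.0 kcal/mol at B3LYP-D3(BJ)/def2-SVP, 13.3 kcal/mol at B3LYP-D3(BJ)/def2-TZVP: this step's barrier moves by +0.3 kcal/mol between the two. Eight of ten of the 674 steps of its class computed alike show a move between +0.4 kcal/mol and +1.7 kcal/mol, with a median of +1.0 kcal/mol: this step lies under the lower end of that span. What to allow for on a next step of this class computed alike: 0.7 kcal/mol around the barrier at B3LYP-D3(BJ)/def2-SVP with the class's median added, as in eight of ten or more of these steps. This step's own sum, 14.0 kcal/mol, misses its barrier at B3LYP-D3(BJ)/def2-TZVP by 0.7 kcal/mol: within the allowance; the allowance is the longer of the span's two sides, so a step beyond the span's nearer end can still lie within the allowance; with nothing added the two barriers lie 0.3 kcal/mol apart; this step is one of the 674 steps counted.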